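`C[S@:1](=[O:9])[C:8](C)(C)[CH2:3]CC(=O)C(F)(F)F`

Start with the drawing. S1 carries a methyl group and the oxygen O9, and its third partner is C8. C8 bears two methyl groups. Next to C8 stands the methylene carbon C3, which holds H3. From C3 the chain runs through one further methylene to a ketone carbon with a trifluoromethyl group on it.

I write the step down: `C[S@:1](=[O:9])[C:8](C)(C)[CH2:3]CC(=O)C(F)(F)F>>C[S:1][OH:9].C[C:8](C)=[CH:3]CC(=O)C(F)(F)F`.

H3-O9 forms. H3-C3 breaks, and C8-S1 breaks. C3-C8 rises to a double bond, and S1-O9 drops to a single bond.

The step drawn here, read from left to right, is a sulfoxide syn elimination.

Now the forecast from structures alone. The forecaster pictured O9 reaching back to take H3 from C3 in a single cyclic transition state. It reasoned that the fully substituted C8 would lower the barrier. It thought the trifluoroacetyl group should have only a small effect on either number. The forecaster reasoned that losing C8-S1 and H3-C3 would be repaid only by a weak H3-O9 and a new pi bond, which should leave the electronic energy uphill. It expected the trisubstituted alkene to ease that cost.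

I need a common footing before any energy: energies are given in electronic energy at ωB97M-V/def2-TZVP//B3LYP-D3(BJ)/def2-SVP in the gas phase and a barrier is counted from the reactant at its lowest located minimum, unless something else is named.

The calculation places the saddle point at a barrier of 31.4 kcal/mol in electronic energy above the reactant at its lowest located minimum at ωB97M-V/def2-TZVP//B3LYP-D3(BJ)/def2-SVP in the gas phase.

For the climb itself, the blind forecast of 29.0 kcal/mol for the barrier in electronic energy above the reactant at its lowest located minimum at ωB97M-V/def2-TZVP//B3LYP-D3(BJ)/def2-SVP in the gas phase was 2.4 kcal/mol too low.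

Now I go through the kinds of energy. Zero-point energy comes in with a barrier of 26.8 kcal/mol in electronic energy with zero-point energy above the reactant at its lowest located minimum at ωB97M-V/def2-TZVP//B3LYP-D3(BJ)/def2-SVP in the gas phase. Enthalpy brings a barrier of 27.2 kcal/mol in enthalpy above the reactant at its lowest located minimum at ωB97M-V/def2-TZVP//B3LYP-D3(BJ)/def2-SVP in the gas phase.

The free energy of activation is the free-energy difference between the saddle point and the reactant, the quantity a rate depends on.

I commit to the harmonic form with a barrier of 25.1 kcal/mol in free energy (harmonic, 1 atm) above the reactant at its lowest located minimum at ωB97M-V/def2-TZVP//B3LYP-D3(BJ)/def2-SVP in the gas phase. Now the low modes get their own treatment, and I write down a barrier of 25.9 kcal/mol in free energy (low modes after Grimme, 1 atm) above the reactant at its lowest located minimum at ωB97M-V/def2-TZVP//B3LYP-D3(BJ)/def2-SVP in the gas phase. Switching the standard state, I have a barrier of 25.1 kcal/mol in free energy (harmonic, 1 M) above the reactant at its lowest located minimum at ωB97M-V/def2-TZVP//B3LYP-D3(BJ)/def2-SVP in the gas phase for the harmonic form and a barrier of 25.9 kcal/mol in free energy (low modes after Grimme, 1 M) above the reactant at its lowest located minimum at ωB97M-V/def2-TZVP//B3LYP-D3(BJ)/def2-SVP in the gas phase for the other.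

Where does the count begin? The minimum at the reactant end of the path is a starting point of its own, and from there I note a barrier of 31.2 kcal/mol in electronic energy above the minimum at the reactant end of the path at ωB97M-V/def2-TZVP//B3LYP-D3(BJ)/def2-SVP in the gas phase.

Where does the step lead?

The path closes with a reaction energy that comes to 0.3 kcal/mol in electronic energy between the minima at the two ends of the path at B3LYP-D3(BJ)/def2-SVP in the gas phase.

The path also shows a reaction energy that comes to 8.6 kcal/mol in electronic energy between the minima at the two ends of the path at ωB97M-V/def2-TZVP//B3LYP-D3(BJ)/def2-SVP in the gas phase.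

Separation brings a reaction energy that comes to 14.9 kcal/mol in electronic energy between the separate, relaxed molecules of the two sides at ωB97M-V/def2-TZVP//B3LYP-D3(BJ)/def2-SVP in the gas phase.

The blind forecast of 8.0 kcal/mol for the reaction energy in electronic energy between the separate, relaxed molecules of the two sides at ωB97M-V/def2-TZVP//B3LYP-D3(BJ)/def2-SVP in the gas phase was 6.9 kcal/mol too low.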